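`COc1ccccc1[CH2:8][CH2:2][S@@:4](C)=[O:9]>>COc1ccccc1[CH:8]=[CH2:2].C[S:4][OH:9]`

`C[S@:4](=[O:9])[CH2:2][CH2:8]C1CC1>>C[S:4][OH:9].C1CC1[CH:8]=[CH2:2]`

The pair shown is made of two reactions of a single class: each time, from left to right as drawn, a sulfoxide syn elimination.

The 2-methoxyphenyl member and the cyclopropyl member share one working part: a sulfur atom, S4, carrying a methyl group and O9, joined through C2 to C8, with H8 on C8. The left-hand side of each reaction holds a single molecule, the sulfoxide. The right-hand side holds two molecules. One is an alkene whose two double-bonded carbons are C8 and C2. The other is a small sulfur compound, with the methyl group and O9 on S4 and the former H8 now on O9. For both members, the right-hand side has one new bond, H8-O9. Two bonds of the left-hand side are gone, H8-C8 and C2-S4, and C8-C2 rises to a double bond while S4-O9 drops to a single bond. The one group that is changed stands on C8. In the 2-methoxyphenyl member it is a benzene ring with a methoxy group on the ring carbon next to the point of attachment. In the cyclopropyl member it is a three-membered carbon ring. On both sides of each reaction, this group sits directly on C8, an atom whose bonds change. The methoxy oxygen lies further off.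

For both members the reaction energy is taken between the separate, relaxed molecules of the two sides, right-hand side less left-hand side; the reaction energies compared come from the single level B3LYP-D3(BJ)/def2-SVP, for the gas phase; structures are not part of the comparison: reactants and products are those of B3LYP-D3(BJ)/def2-SVP, and so are the harmonic frequencies; two reaction energies within 1.0 kcal/mol of each other are too close to call; otherwise the more negative one is named as the lower; each free energy is that of ideal gases at 1 atm and 298.15 K; where one molecule becomes two, vibration is traded for the free motion of a further molecule, and the entropy so gained puts the reaction energy in free energy below the electronic one. In electronic energy the 2-methoxyphenyl member shows a reaction energy of 12.2 kcal/mol, the cyclopropyl member one of 10.2 kcal/mol; the difference comes to 2.0 kcal/mol, and the lower value belongs to the cyclopropyl member. In free energy, -3.5 kcal/mol is computed as the reaction energy of the 2-methoxyphenyl member, -3.9 kcal/mol as that of the cyclopropyl member; neither is named as the lower, since 0.4 kcal/mol is too close to call. Subtracting the 2-methoxyphenyl member's reaction energy from the cyclopropyl member's gives the energy of a formal exchange: the cyclopropyl member's reaction forwards, the 2-methoxyphenyl member's backwards. Between electronic energy and free energy the shifts in reaction energy are -15.7 kcal/mol for the 2-methoxyphenyl member, -14.1 kcal/mol for the cyclopropyl member; that takes the difference from -2.0 kcal/mol to -0.4 kcal/mol: a change of 1.6 kcal/mol. From 76 reactions of this class 80 pairs were formed and counted: the median shift of a reaction energy is 15.6 kcal/mol in size, the median change of a difference 0.8 kcal/mol; eight in ten differences change by 1.4 kcal/mol or less; for the 46 pairs that can be ranked in electronic energy, the ranking in free energy is the same in 36, reversed in none and too close to call in 10; this pair is one of the pairs counted for the class. For a pair of the class that was not counted, take the difference as it stands in electronic energy and use that value in free energy: eight pairs out of ten stay within 1.4 kcal/mol; in 36 of the 46 ranked pairs the lower member stays the same; for a single reaction energy the median shift is 15.6 kcal/mol: at least twice a difference's 0.8 kcal/mol; the accuracy of the harmonic treatment is not what these counts test. Carried over unchanged, this pair's difference would be off by 1.6 kcal/mol, outside the 1.4 kcal/mol allowed; the ranking that can be given in electronic energy, with the cyclopropyl member lower, is too close to call in free energy.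

How often such an estimate holds was counted on some computed cases of the class; for further cases it may hold less often.

A basis as small as def2-SVP describes oxidised sulfur poorly. B3LYP-D3(BJ)/def2-SVP puts the electronic reaction energies too low: on the same geometries ωB97M-V/def2-TZVP gives +20.0 kcal/mol for the 2-methoxyphenyl member and +18.1 kcal/mol for the cyclopropyl member. In free energy that makes +4.3 kcal/mol for the 2-methoxyphenyl member and +4.0 kcal/mol for the cyclopropyl member, which is uphill, not downhill.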